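In the reaction `CC(=O)[C:1]([C:2](C)=[O:5])=[C:7]=[O:9].CO[C:3]#[CH:10]>>CO[c:3]1[c:7](=[O:9])[c:1](C(C)=O)[c:2](C)[o:5][cH:10]1`, which bonds have to be made and broken, and how high is its barrier?

As drawn, from left to right, this step is a [4+2] cycloaddition of an alpha-oxoketene with an alkyne to a 4H-pyran-4-one.

Two bonds have to be made, O5-C10 and C7-C3, and as drawn no bond breaks. Take the molecules in turn. In the ketene `CC(=O)[C:1](=[C:7]=[O:9])[C:2](C)=[O:5]`, C7 carries O9 through a double bond and is joined to C1 through another double bond. C1 also carries two acetyl groups. The atoms of one of these have no labels. In the other, C2 is the carbonyl carbon, O5 is the carbonyl oxygen, and a methyl group stands on C2. The chain O5, C2, C1, C7 is the four-atom part of the cycloaddition. The alkyne `[CH:10]#[C:3]OC` is methoxyacetylene, and it supplies the two remaining atoms: C3 and C10 are joined by a triple bond, C3 carries the methoxy group and C10 carries a hydrogen.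

The pairing as drawn puts the ketene's C7 on the methoxy-bearing C3, and O5 on the hydrogen-bearing C10. Four drawn bonds change their order. O5-C2 drops to a single bond. C2-C1 rises to a double bond. C1-C7 drops to a single bond. C10-C3 drops from a triple to a double bond. C7-O9 is drawn double on both sides of the arrow.

What is new in the product `CO[c:3]1[cH:10][o:5][c:2](C)[c:1](C(C)=O)[c:7]1=[O:9]` is a six-membered ring of O5, C2, C1, C7, C3 and C10, with O5 as the ring oxygen. C2 bears the methyl group, C1 the remaining acetyl group, C7 the carbonyl oxygen O9, C3 the methoxy group and C10 a hydrogen.

Counted from the separated molecules; in this class two molecules meet at the saddle point; all at B3LYP-D3(BJ)/def2-SVP in the gas phase, the geometries and harmonic frequencies too.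

Zero-point energy is what a molecule's vibrations keep at absolute zero; a barrier takes in its change from starting point to saddle point.

This reaction's barrier: 16.7 kcal/mol in electronic energy, 17.8 kcal/mol with zero-point energy; the correction is +1.1 kcal/mol.

239 reactions of the class are counted: their median correction is +1.0 kcal/mol, and four of five run from +0.7 kcal/mol to +1.3 kcal/mol.

Adding 1.0 kcal/mol to the electronic barrier of each of these reactions gave the one with zero-point energy to within 0.3 kcal/mol in at least four cases in five: the margin to keep.

Here: 17.7 kcal/mol by the sum, 17.8 kcal/mol by the calculation: 0.1 kcal/mol apart, inside the margin. B3LYP-D3(BJ)/def2-SVP puts this step's electronic barrier too low: on the same geometries ωB97M-V/def2-TZVP gives 24.5 kcal/mol.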